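`C[N:4]=[CH2:1].N[CH:9]=[O:5]`

Exam question: which bonds change when an imine meets formamide, and how far is the barrier of that step corrected?

The ring of reacting atoms at the saddle point has four members, N4, C9, O5 and C1, in the reaction `C[N:4]=[CH2:1].N[CH:9]=[O:5]>>C[N:4]1[CH:9](N)[O:5][CH2:1]1`. Sorted by what happens to the bonds, this step stands with steps that start from two molecules, from a public data set, recomputed at one level, in which likewise a carbon-nitrogen bond forms, a carbon-oxygen bond forms, a carbon-nitrogen double bond becomes a single bond and a carbon-oxygen double bond becomes a single bond. The class takes in which changing bonds share an atom and leaves out all else in a structure; in size the members go up to 9 non-hydrogen atoms.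

One molecule is the imine `[CH2:1]=[N:4]C`: N4 carries a methyl group and is joined by a double bond to C1, a methylene end with two hydrogens. The other is formamide, `N[CH:9]=[O:5]`: C9 carries an amino group and one hydrogen and is joined by a double bond to O5. The imine nitrogen and the carbonyl carbon are linked as the new bond N4-C9 forms. The methylene carbon and the carbonyl oxygen are linked as the new bond C1-O5 forms. C9-O5 drops to a single bond, and C1-N4 drops to a single bond. The product `C[N:4]1[CH2:1][O:5][CH:9]1N` is a saturated four-membered ring of two carbons, one nitrogen and one oxygen, in which C9 bears the amino group and a hydrogen, C1 bears two hydrogens, N4 bears the methyl group, and O5 bears nothing outside the ring.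

B3LYP-D3(BJ)/def2-SVP, gas phase, for energies, geometries and harmonic frequencies alike; in this class two molecules meet at the saddle point, and both barriers count from the separated molecules. No vibration is ever at rest; what all of them keep at absolute zero is the zero-point energy, and its change enters the barrier. A correction of +1.9 kcal/mol leads from this step's barrier of 45.1 kcal/mol in electronic energy to 47.0 kcal/mol with zero-point energy. Over 46 counted steps of the class: a median correction of +1.6 kcal/mol, +0.9 kcal/mol to +2.3 kcal/mol for four in five; this step's correction lies inside that range. With 1.6 kcal/mol added, the electronic barrier met the barrier with zero-point energy within 0.7 kcal/mol in at least four of five counted steps; the same serves for a further step of the class. Checked on this step itself: 46.7 kcal/mol from the rule, 47.0 kcal/mol from the calculation, a distance of 0.3 kcal/mol, inside the margin.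

How often such an estimate holds was counted on some computed cases of the class; for further cases it may hold less often.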